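`CO[C:7](=[C:2](C)C)[CH3:4].[O:1]=[CH2:9]`

Start with what the drawing gives. C7 carries a methoxy group and a methyl group, whose carbon is C4 and which holds the hydrogen H4. C7 is double-bonded to C2, and C2 holds two methyl groups. The other molecule is formaldehyde, with C9 double-bonded to O1. Written out, the reaction is `CO[C:7](=[C:2](C)C)[CH3:4].[O:1]=[CH2:9]>>CO[C:7]([C:2](C)(C)[CH2:9][OH:1])=[CH2:4]`.

Reading across the arrow, C2-C9 forms, O1-H4 forms and C4-H4 breaks. C2-C7 drops to a single bond, C7-C4 rises to a double bond and C9-O1 drops to a single bond. The product has C2 holding its two methyl groups and the C9 arm, which ends in a hydroxyl group at O1. C7 keeps its methoxy group and now has a methylene end at C4.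

At the saddle point the reacting atoms form a ring of six atoms. That saddle point and the minima on both sides were optimised at B3LYP-D3(BJ)/def2-SVP, in the gas phase. Every other level here is a single point on those structures.

How high is this saddle point, and how far does the number differ from level to level? Barriers are counted from the separated molecules; unless something else is named they are given in electronic energy, in the gas phase, at B3LYP-D3(BJ)/def2-SVP. For the first of the single points, in electronic energy in the gas phase, the change from B3LYP-D3(BJ)/def2-SVP to M06-2X/def2-TZVP//B3LYP-D3(BJ)/def2-SVP raises the barrier, counted from the separated molecules, by 4.0 kcal/mol. For the second, in electronic energy in the gas phase, the change from B3LYP-D3(BJ)/def2-SVP to ωB97M-V/def2-TZVP//B3LYP-D3(BJ)/def2-SVP raises the barrier, counted from the separated molecules, by 4.5 kcal/mol.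

Now for the height of this one saddle point at each level. Keeping the structures of the saddle point and of the minima on both sides as B3LYP-D3(BJ)/def2-SVP gave them, the barrier in electronic energy above the separated molecules in the gas phase is 11.6 kcal/mol at B3LYP-D3(BJ)/def2-SVP, 15.6 kcal/mol at M06-2X/def2-TZVP and 16.1 kcal/mol at ωB97M-V/def2-TZVP.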